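`C[C:6]1=[C:5](c2ccc(Cl)cc2)[C@H:8]2CC[C@@H:4]1[C:9]2=[O:2]`

The carbonyl carbon C9 forms a one-atom bridge: it is bonded to the two bridgehead carbons C8 and C4 and carries O2. C8 stands next to C5, which bears the chlorophenyl group, and C4 stands next to C6, which bears the methyl group. C5 and C6 share the ring double bond. A chain of two methylene groups links C8 and C4 on the other side, and with C5 and C6 it completes a six-membered ring. The reaction as drawn is `C[C:6]1=[C:5](c2ccc(Cl)cc2)[C@H:8]2CC[C@@H:4]1[C:9]2=[O:2]>>C[C:6]1=[CH:4]CC[CH:8]=[C:5]1c1ccc(Cl)cc1.[C-:9]#[O+:2]`. As drawn, from left to right, this step is a cheletropic loss of carbon monoxide from a cyclic ketone to a diene. Reading one side against the other, C8-C9 and C4-C9 break, so C9 leaves with O2 as carbon monoxide. C8-C5 rises to a double bond, as does C6-C4, C9-O2 rises to a triple bond, and C5-C6 drops to a single bond. What remains is the six-membered ring, now with two double bonds, still carrying the methyl and chlorophenyl groups.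

The saddle point and the minima on both sides were optimised at B3LYP-D3(BJ)/def2-SVP in the gas phase, and every other level here is a single point on those geometries. Three such levels stand beside it, taken in this order: B3LYP/6-31G(d), B3LYP-D3(BJ)/def2-TZVP and M06-2X/def2-TZVP. Which way does each of them shift the barrier, and by how much? How high is the barrier at each level? Unless something else is named, an energy here is an electronic energy at B3LYP-D3(BJ)/def2-SVP in the gas phase, and a barrier is counted from the reactant at its lowest located minimum. Set against B3LYP-D3(BJ)/def2-SVP, B3LYP/6-31G(d)//B3LYP-D3(BJ)/def2-SVP moves the barrier, counted from the reactant at its lowest located minimum, by 0.3 kcal/mol, which counts as about the same, both in electronic energy in the gas phase. For the next level, set against B3LYP-D3(BJ)/def2-SVP, B3LYP-D3(BJ)/def2-TZVP//B3LYP-D3(BJ)/def2-SVP lowers the barrier, counted from the reactant at its lowest located minimum, by 2.9 kcal/mol, both in electronic energy in the gas phase. For the last of the three, set against B3LYP-D3(BJ)/def2-SVP, M06-2X/def2-TZVP//B3LYP-D3(BJ)/def2-SVP moves the barrier, counted from the reactant at its lowest located minimum, by 0.7 kcal/mol, which counts as about the same, both in electronic energy in the gas phase.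

Now the barriers themselves. The level of the optimisation returns a barrier in electronic energy above the reactant at its lowest located minimum at B3LYP-D3(BJ)/def2-SVP in the gas phase that comes to 37.6 kcal/mol. The first single point returns a barrier in electronic energy above the reactant at its lowest located minimum at B3LYP/6-31G(d)//B3LYP-D3(BJ)/def2-SVP in the gas phase that comes to 37.3 kcal/mol. Next stands a barrier in electronic energy above the reactant at its lowest located minimum at B3LYP-D3(BJ)/def2-TZVP//B3LYP-D3(BJ)/def2-SVP in the gas phase that comes to 34.7 kcal/mol. The series closes with a barrier in electronic energy above the reactant at its lowest located minimum at M06-2X/def2-TZVP//B3LYP-D3(BJ)/def2-SVP in the gas phase that comes to 38.3 kcal/mol.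

The right-hand side of the reaction remains to be placed against the left. The level of the optimisation has a 14.1 kcal/mol reaction energy in electronic energy between the separate, relaxed molecules of the two sides at B3LYP-D3(BJ)/def2-SVP in the gas phase. The first single point has a 9.9 kcal/mol reaction energy in electronic energy between the separate, relaxed molecules of the two sides at B3LYP/6-31G(d)//B3LYP-D3(BJ)/def2-SVP in the gas phase. Then comes an 8.1 kcal/mol reaction energy in electronic energy between the separate, relaxed molecules of the two sides at B3LYP-D3(BJ)/def2-TZVP//B3LYP-D3(BJ)/def2-SVP in the gas phase. The series closes with an 8.1 kcal/mol reaction energy in electronic energy between the separate, relaxed molecules of the two sides at M06-2X/def2-TZVP//B3LYP-D3(BJ)/def2-SVP in the gas phase.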